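`C/[CH:8]=[CH:1]\[CH:5]=[NH+:2]/[CH-:3]N`

One bond has to be made, and it is C3-C8. I start there. The open chain is `C/[CH:8]=[CH:1]\[CH:5]=[NH+:2]/[CH-:3]N`, and the target is `C[CH:8]1[CH:1]=[CH:5][NH:2][CH:3]1N`. C3 is the carbon drawn with the negative charge; it carries the amino group and is bonded to N2, which is drawn with the positive charge. C8 is the alkene carbon that carries the methyl group. Between them run N2, C5 and C1. Joining C3 to C8 therefore closes a ring of five atoms.

What else has to change in the drawing? C8-C1 drops to a single bond. C5-C1 rises to a double bond. C5-N2 drops to a single bond. The formal charges on N2 and C3 are gone in the product. No bond breaks. That is the whole step: one ring closure along a chain of five atoms.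

Now I need energies, and I need a convention for them. Here it is: barriers are counted from the minimum at the reactant end of the path; unless something else is named they are given in electronic energy, in the gas phase, at B3LYP-D3(BJ)/def2-SVP. The saddle point and the minima on both sides were optimised at that level, and each of the other levels is a single point on those structures.

My questions are plain. How high is the barrier at the geometry's own level? What do the other two levels give for it? What does the dispersion term do?

I take the geometry's own level as my start. The ring closure has a barrier of 19.2 kcal/mol in electronic energy above the minimum at the reactant end of the path at B3LYP-D3(BJ)/def2-SVP in the gas phase.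

Next I take the second level in the set. The calculation then finds a barrier of 20.4 kcal/mol in electronic energy above the minimum at the reactant end of the path at B3LYP/def2-SVP//B3LYP-D3(BJ)/def2-SVP in the gas phase.

Then I move on to the third level in the set. For it the single points yield a barrier of 16.8 kcal/mol in electronic energy above the minimum at the reactant end of the path at ωB97M-V/def2-TZVP//B3LYP-D3(BJ)/def2-SVP in the gas phase.

The barriers are down. Now the shifts, in the same order. As for dispersion, at B3LYP-D3(BJ)/def2-SVP, in electronic energy, the D3(BJ) dispersion term lowers the barrier, counted from the minimum at the reactant end of the path, by 1.2 kcal/mol.

As for the change of level, going from B3LYP-D3(BJ)/def2-SVP to ωB97M-V/def2-TZVP//B3LYP-D3(BJ)/def2-SVP, in electronic energy in the gas phase, lowers the barrier, counted from the minimum at the reactant end of the path, by 2.4 kcal/mol.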